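What does this step do to its atoms, and where does the calculation place it within its class? As drawn in `CN(C)[C:8]([O:4][CH2:1][C:6](Br)=[CH2:7])=[S:9]>>CN(C)[C:8](=[O:4])[S:9][CH2:7][C:6](Br)=[CH2:1]`, a dimethylamino group sits on C8 and a bromine atom on C6, the carbon between the two methylene carbons C1 and C7. As drawn, from left to right, this step is a [3,3] rearrangement of an O-allylic thiono compound to the S-allylic thiolo compound, drawn as one step. In the left-hand molecule, a thiocarbamate, C8 also has a double bond to S9 and a single bond to O4; O4 carries the methylene carbon C1, C1 is joined to C6, and C6 has a double bond to the methylene end C7. The right-hand molecule is an isomer, a thiocarbamate too, with its three-carbon chain on sulfur and an oxygen double-bonded to C8. In it, S9 carries the methylene carbon C7, and C1 is the methylene end. On the product side S9-C7 is the new bond, and O4-C1 is gone. C8-O4 rises to a double bond, and S9-C8 drops to a single bond. C1-C6 rises to a double bond, and C6-C7 drops to a single bond. Each reaction energy is taken between the reactant and the product, each at its lowest located minimum; one set of geometries, optimised at B3LYP-D3(BJ)/def2-SVP, serves both levels; all energies are electronic energies in the gas phase. From B3LYP-D3(BJ)/def2-SVP to B3LYP-D3(BJ)/def2-TZVP this step's reaction energy goes from -11.7 kcal/mol to -14.2 kcal/mol: a shift of -2.5 kcal/mol. In this class, with 367 steps counted, the shift has a median of -2.3 kcal/mol, eight of ten from -2.7 kcal/mol to -1.8 kcal/mol; this step is among those counted and lies inside that span. As to a further step of the class, take 2.3 kcal/mol off the value at B3LYP-D3(BJ)/def2-SVP, and the result estimates that step's reaction energy at B3LYP-D3(BJ)/def2-TZVP, give or take 0.5 kcal/mol (how far that span reaches from its median); the margin is on the shift between the two levels alone, not on how accurate either level is. Applied to this step, the rule turns -11.7 kcal/mol into -14.0 kcal/mol (less 2.3 kcal/mol); the value computed at B3LYP-D3(BJ)/def2-TZVP is -14.2 kcal/mol, 0.2 kcal/mol away, inside the margin; the rule aside, 2.5 kcal/mol separates the value at B3LYP-D3(BJ)/def2-SVP from the value at B3LYP-D3(BJ)/def2-TZVP.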